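Here is the drawing of case A, `N#CCCC[O:5][c:7]1ccc[cH:6][c:8]1-[c:9]1[c:1](-[c:2]2cc(Cl)c(O)cc2O)[nH]n[cH:3]1`. You asked what it takes to carry one ring past the other, and the answer starts with a walk in from the cyano end. A chain of methylene carbons leads from the cyano group to the ether oxygen O5. Past O5 we enter a benzene ring, and we follow it round to C8. From C8 a single bond reaches C9 of a pyrazole, and that bond is our moving part.

Now the second drawing, case B, `O=[C:17]([NH:16]c1ccc2ccccc2c1)[c:13]1ccc[cH:14][c:20]1-[c:11]1[cH:12]ccc[c:15]1[C:19](O)=[O:10]`. Walk in from the naphthalene end this time. The naphthalene holds an amide nitrogen with its hydrogen H16, and the nitrogen leads to the carbonyl carbon C17. Beyond C17 lies a benzene ring, and its atom C20 is bonded to C11 of a second benzene ring. That second ring carries a carboxylic acid, C19 with its oxygen O10.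

The step, each time, is a rotation about the bond between two aromatic rings, by way of the flat form. In both drawings, each ring at the moving bond has a substituent on one flanking atom and a hydrogen on the other. The rings themselves part ways: case A joins benzene to pyrazole, while case B joins benzene to benzene. The arms part ways too, with an ether tail and a chlorinated ring with hydroxyl groups in case A, and an amide and an acid in case B. More than the nearest groups differs between them.

Before any energy, here is the footing for what follows. The medium is the gas phase, the energy electronic, the zero the starting minimum. Structures and energies are those of the neural network potential OrbMol v2, which imitates ωB97M-V/def2-TZVPD; each barrier comes from one starting conformer only. One saddle point was located for each; other ways were not computed.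

Take case A first, and name what stands around the bond. Around C8-C9 of case A, C1 bears an aryl ring, C3 bears a hydrogen, C7 bears an ether oxygen and C6 bears a hydrogen. At the transition state C7 of case A faces C3 and C6 faces C1. At the transition state the twist of one ring against the other of case A comes to 10°; it is about 45° in the form it leaves and about 50° in the form it reaches. At the transition state O5···H3 of case A is down to 2.25 Å. Now look out along the arm on the pyrazole. The motion takes a turn about C1-C2 of case A with it. What does the passage cost? The path crosses a saddle point 4.1 kcal/mol above the start for case A, and the step of case A ends 2.2 kcal/mol above where it began.

Case B gets the same reading, atom by atom. Around C20-C11 of case B, C14 bears a hydrogen, C13 bears an acyl carbon, C12 bears a hydrogen and C15 bears an acyl carbon. In the flat form of case B C13 lines up with C12, and C14 with C15. The twist about C20-C11 of case B reads 1° at the transition state, against about 70° in the form it leaves and about 65° in the form it reaches. C17···H12 of case B at 2.12 Å is the closest contact on its side at the transition state. Here both arms take part in the journey. C19-C15 of case B turns as well on the way. The motion takes a turn about C13-C17 of case B with it. Keep an eye on the amide hydrogen and the acid oxygen as well. The distance H16···O10 of case B reads 6.0 Å at the transition state, against 2.1 Å in the form it leaves and 7.5 Å in the form it reaches. The path of this molecule carries a barrier of 19.4 kcal/mol for case B, and the step of case B ends 6.1 kcal/mol above where it began.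

Set the two side by side, and your question has its answer. The barrier of case B is 15.3 kcal/mol higher than that of case A.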